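In `c1coc(/[CH:3]=[CH:8]/[CH:2]=[CH2:9])c1.C/[CH:5]=[CH:7]\C=O>>C[C@H:5]1[C@@H:3](c2ccco2)[CH:8]=[CH:2][CH2:9][C@H:7]1C=O`, the four-carbon chain C3, C8, C2, C9 is the diene. C3 at one end carries a furan ring through the ring carbon next to oxygen, while C9 at the other end is a bare methylene end. Of the two carbons of the other partner, C5 carries a methyl group and C7 a formyl group. The step drawn here, read from left to right, is a Diels-Alder reaction. Two bonds form, C9-C7 and C3-C5, so a six-membered ring closes in the product. C2-C8 rises to a double bond, and C9-C2, C8-C3 and C7-C5 each drop to a single bond. The saddle point treated here has an endo and s-cis shape: the oxygen of the carbonyl group on C7 lies on the same side of its bond to C7 as the double bond C7-C5. How high is the barrier of this one saddle point? Which number belongs to which kind of energy, and what becomes of it at another level of theory?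

A first number needs a convention: energies are given in electronic energy at ωB97M-V/def2-TZVP//B3LYP-D3(BJ)/def2-SVP in the gas phase and a barrier is counted from the separated molecules, unless something else is named. The calculation gives an 18.9 kcal/mol barrier at ωB97M-V/def2-TZVP//B3LYP-D3(BJ)/def2-SVP in the gas phase, in electronic energy, above the separated molecules. Zero-point energy enters next, and the step then has a 20.8 kcal/mol barrier at ωB97M-V/def2-TZVP//B3LYP-D3(BJ)/def2-SVP in the gas phase, in electronic energy with zero-point energy, above the separated molecules. Enthalpy brings a 19.9 kcal/mol barrier at ωB97M-V/def2-TZVP//B3LYP-D3(BJ)/def2-SVP in the gas phase, in enthalpy, above the separated molecules. Free energy brings a 34.5 kcal/mol barrier at ωB97M-V/def2-TZVP//B3LYP-D3(BJ)/def2-SVP in the gas phase, in free energy (harmonic, 1 atm), above the separated molecules. The same comparison can be made on the geometries' own level: at B3LYP-D3(BJ)/def2-SVP in the gas phase, free energy (harmonic, 1 atm) in place of electronic energy raises the barrier, counted from the separated molecules, by 15.6 kcal/mol. The treatment of low modes after Grimme gives each vibration an entropy between that of a harmonic oscillator and that of a free rotor, closer to the rotor the softer the vibration, while zero-point energy and enthalpy stay harmonic. With that treatment the step has a 35.2 kcal/mol barrier at ωB97M-V/def2-TZVP//B3LYP-D3(BJ)/def2-SVP in the gas phase, in free energy (low modes after Grimme, 1 atm), above the separated molecules. The standard state is the remaining choice of this kind, and changing it leaves a 32.6 kcal/mol barrier at ωB97M-V/def2-TZVP//B3LYP-D3(BJ)/def2-SVP in the gas phase, in free energy (harmonic, 1 M), above the separated molecules. Its counterpart with the low modes treated after Grimme is a 33.3 kcal/mol barrier at ωB97M-V/def2-TZVP//B3LYP-D3(BJ)/def2-SVP in the gas phase, in free energy (low modes after Grimme, 1 M), above the separated molecules.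

Keeping the structures of the saddle point and of the minima on both sides as B3LYP-D3(BJ)/def2-SVP gave them, the barrier in electronic energy above the separated molecules in the gas phase is 14.1 kcal/mol at B3LYP-D3(BJ)/def2-SVP, 26.2 kcal/mol at B3LYP/6-31G(d), 18.2 kcal/mol at M06-2X/def2-TZVP and 18.9 kcal/mol at ωB97M-V/def2-TZVP. From B3LYP-D3(BJ)/def2-SVP to B3LYP/6-31G(d)//B3LYP-D3(BJ)/def2-SVP the barrier, counted from the separated molecules, rises by 12.1 kcal/mol; both barriers are in electronic energy in the gas phase. From B3LYP-D3(BJ)/def2-SVP to M06-2X/def2-TZVP//B3LYP-D3(BJ)/def2-SVP the barrier, counted from the separated molecules, rises by 4.1 kcal/mol; both barriers are in electronic energy in the gas phase.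

What remains is where the step leads. The step has a -40.0 kcal/mol reaction energy at ωB97M-V/def2-TZVP//B3LYP-D3(BJ)/def2-SVP in the gas phase, in electronic energy, between the minima at the two ends of the path. The path shows a -32.5 kcal/mol reaction energy at B3LYP-D3(BJ)/def2-SVP in the gas phase, in electronic energy, between the minima at the two ends of the path.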